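The ring of atoms in which the bonds change has to be read out of the drawn reaction: `O=C/[CH:2]=[CH:5]/[O:9][CH2:4][CH:3]=[CH2:8]>>O=C[C@H:2]([CH2:8][CH:3]=[CH2:4])[CH:5]=[O:9]`. Walk along the chain of the reactant, starting at C2. C2 is double-bonded to C5, C5 carries O9, O9 carries the methylene carbon C4, C4 carries C3, and C3 is double-bonded to the terminal methylene carbon C8. The reactant is an open chain. At the transition state C8 reaches over to C2, and the six atoms C2, C5, O9, C4, C3 and C8 make up the ring of the reacting atoms, a chair, with the reactant's carbonyl group s-trans to the C2-C5 double bond. An aldehyde group hangs on C2 and stays outside that ring; the same group stands unchanged in the product.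

Now the bookkeeping, as any chemist does it with a pencil. C2-C8 forms. O9-C4 breaks. That makes one new carbon-carbon bond and one lost carbon-oxygen bond. The other four bonds around the ring change order: C5-O9 rises to a double bond, C4-C3 rises to a double bond, C2-C5 drops to a single bond, and C3-C8 drops to a single bond.

The product shows what all this amounts to. O9 is now the oxygen of a second aldehyde group, with C5 as its carbon. C2 carries both aldehyde groups, one hydrogen and a three-carbon chain made of C8, C3 and C4. That chain has been turned end for end: C4, once on O9, is now the free methylene end, and C8, once free, now sits on C2. No atom is gained or lost, so one molecule goes in and one isomer comes out. What remains is the height of the pass between these two structures.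

No structure was relaxed in a solvent: each number there rests on single points at the gas-phase geometries and is set against the gas phase; energies are electronic, at B3LYP-D3(BJ)/def2-SVP, the barrier counted from the minimum at the reactant end of the path; 0.5 kcal/mol or less counts as about the same. This rearrangement has a barrier of 28.2 kcal/mol in the gas phase. Acetonitrile lowers the barrier by 0.3 kcal/mol in the conductor-like model and lowers it by 0.2 kcal/mol in SMD: both count as about the same as in the gas phase. Toluene lowers the barrier by 0.2 kcal/mol in the conductor-like model and lowers it by 0.2 kcal/mol in SMD: both count as about the same as in the gas phase. Acetonitrile and toluene leave the barrier about where the other does, 0.1 kcal/mol apart, both in the conductor-like model. By charge is meant the IAO charge. The labelled atoms are C2, C5, O9, C4, C3 and C8 as drawn, and at them C2-C8 forms, O9-C4 breaks, C5-O9 and C4-C3 rise to double bonds, and C2-C5 and C3-C8 drop to single bonds. At the transition state the labelled atoms bear 0.16 e more charge, signs aside, than at the reactant end of the path. Of every 100 steps computed alike whose labelled atoms bear over 0.10 e more charge, signs aside, at the transition state, acetonitrile in the conductor-like model lowers the barrier in 73, leaves it about the same in 20 and raises it in 7: this step is one of the 20 with about the same barrier; in SMD acetonitrile leaves this step's barrier about the same.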